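In `N#Cc1cccc([C@H:4]2[CH:7]=[CH:6][S:8]2)c1>>N#Cc1cccc(/[CH:4]=[CH:7]/[CH:6]=[S:8])c1` the one bond that has to break is S8-C4. On the board, S8-C6 rises to a double bond, C7-C4 rises to a double bond, and C6-C7 drops to a single bond. We start from a four-membered ring holding one sulfur atom and finish with an open chain. Now let us look at what sits on the reacting atoms. C4 carries one hydrogen and a benzene ring, and that benzene ring bears a cyano group meta to C4. C6 and C7 each carry one hydrogen. The step drawn here, read from left to right, is a four-electron ring opening of a 2H-thiete.

Let us take our questions slowly. How far has S8-C4 stretched at the saddle point? How far have S8-C6, C7-C4 and C6-C7 moved by then? Does charge shift between S8 and C4 as they part?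

For the stretch, the optimised structures show an S8-C4 distance of 1.91 Å at the reactant end of the path and an S8-C4 distance of 2.48 Å at the transition state. Turning to the bonding, the bond orders are of Wiberg's kind, in the IAO basis and the charges are IAO charges, at B3LYP-D3(BJ)/def2-SVP. We read off S8-C4 with a bond order of 0.54 at the transition state, and S8-C4 has made 50% of its change in bond order. Beside it stand S8-C6 with a bond order of 1.35, C7-C4 with a bond order of 1.23 and C6-C7 with a bond order of 1.61. Where does this structure lie between the two ends? This is a central transition state. And how do the bonds share the journey along the path? Along the path the bonds change in one stage.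

On the charge question, we find S8 with a charge of 0.10 e at the reactant end of the path and S8 with a charge of -0.07 e at the transition state. The carbon partner shows C4 with a charge of -0.14 e at the reactant end of the path and C4 with a charge of -0.04 e at the transition state.

How high is the climb to this structure? Unless something else is named, barriers are counted from the minimum at the reactant end of the path and given in electronic energy, in the gas phase, at ωB97M-V/def2-TZVP//B3LYP-D3(BJ)/def2-SVP. The calculation gives a barrier of 23.5 kcal/mol at ωB97M-V/def2-TZVP//B3LYP-D3(BJ)/def2-SVP in the gas phase, in electronic energy, above the minimum at the reactant end of the path. And where does the step end? We compute a -4.1 kcal/mol reaction energy at ωB97M-V/def2-TZVP//B3LYP-D3(BJ)/def2-SVP in the gas phase, in electronic energy, between the minima at the two ends of the path.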